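At the reactant end of the path, before any bond has started to change, no bond yet joins the two molecules, and the reaction as drawn is `[CH:6]#[N+:1][CH2-:4].CO[C:9]#[C:5]C>>CO[C:9]1=[C:5](C)[CH:6]=[N:1][CH2:4]1`. As drawn, from left to right, this step is a 1,3-dipolar cycloaddition of a nitrile ylide to an alkyne. The ylide is `[CH:6]#[N+:1][CH2-:4]`, a chain of three heavy atoms. C6 carries one hydrogen and is drawn with a triple bond to N1, which bears the formal positive charge. N1 is joined by a single bond to C4, a methylene end with two hydrogens that bears the formal negative charge. The molecule as a whole is neutral. Its two ends, C6 and C4, are the atoms that take up new bonds, and N1 between them gains no new partner. The alkyne is `CO[C:9]#[C:5]C`. Its triple bond joins C9 and C5, and these two carbons carry different groups: C9 bears a methoxy group through its oxygen, and C5 bears a methyl group. Neither alkyne carbon carries a hydrogen. Two bonds form between the molecules, and the labels say which end meets which carbon. C6-C5 forms between the hydrogen-bearing end of the ylide and the methyl-bearing carbon of the alkyne. C4-C9 forms between the methylene end and the methoxy-bearing carbon. No bond is drawn as breaking, no atom leaves and no hydrogen moves. The two new bonds link the chain of C6, N1 and C4 to the pair C5 and C9, so a ring closes. The product `CO[C:9]1=[C:5](C)[CH:6]=[N:1][CH2:4]1` has a five-membered ring of C9, C5, C6, N1 and C4. In it C5-C9 is drawn as a double bond, where the alkyne has a triple bond. The ring carbon C6 keeps its hydrogen and is drawn with a double bond to N1. C4 keeps both hydrogens and stands between N1 and C9 as a ring methylene. N1-C4 is drawn as a single bond on both sides of the arrow, and the formal charges on N1 and C4 are gone from the product. The methoxy group stays on C9 and the methyl group on C5, so the two substituted carbons stand side by side on the ring double bond, with the methoxy carbon next to C4 and the methyl carbon next to C6. Counted from the complex of the two partners, the energies are electronic, at B3LYP-D3(BJ)/def2-SVP in the gas phase; how far a bond has come is measured by the share made of its change in Wiberg bond order from end to end of the path. This step's barrier is 13.5 kcal/mol and its reaction energy -93.8 kcal/mol. At the saddle point C6-C5 measures 2.58 Å (bond order 0.18) and C4-C9 measures 2.34 Å (bond order 0.21). On the mean the two forming bonds have come 19% of their way at the saddle point; the 46 steps of its class computed alike show a median of 16%, eight of ten between 14% and 20%: this step lies at the upper edge of that span. Up to a reaction energy of -91.5 kcal/mol, their median, these steps make up the more downhill half, with saddle points at a median of 16%; the other half at 17%: in this class the two halves do not part clearly; this step is of the more downhill half. The 87 classes computed alike, cut in three by their median reaction energies: in the most downhill third (-107.9 kcal/mol to -31.5 kcal/mol) the classes' saddle points lie at a median of 27%, in the middle third at 39%, in the third at the uphill end (-9.5 kcal/mol to +39.7 kcal/mol) at 51%; this step's class, at -91.5 kcal/mol, is of the first third; for related steps textbooks know this direction, the more downhill the earlier the saddle point, as the Hammond postulate.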